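`O=[S@@:6]1[O:3][CH2:5][CH:8]=[CH:1][C@H:7]1c1cccc(Cl)c1>>O=[S:6]=[O:3].Clc1cccc(/[CH:7]=[CH:1]/[CH:8]=[CH2:5])c1`

`COC[C@@H:7]1[CH:1]=[CH:8][CH2:5][O:3][S@:6]1=O>>COC/[CH:7]=[CH:1]/[CH:8]=[CH2:5].O=[S:6]=[O:3]`

One class holds both reactions shown: taken from left to right as drawn, either one is a retro-hetero-Diels-Alder loss of sulfur dioxide from a sultine to a diene.

The same ring stands on the left-hand side of both reactions: six atoms in the sequence S6, O3, C5, C8, C1, C7, closed by the bond from C7 to S6, with a further oxygen doubly bonded to S6 outside the ring and a double bond between C1 and C8. The right-hand side of both holds sulfur dioxide, built from S6, O3 and that further oxygen, and an open-chain diene with the carbon sequence C7, C1, C8, C5. Two ring bonds are gone on the right: C7-S6 and C5-O3 break. No bond on the right joins two atoms that are unbonded on the left. C1-C8 drops to a single bond, whereas C7-C1, C8-C5 and O3-S6 each rise to a double bond. The one group changed from member to member stands on C7, an atom whose bonds change: on the left C7 is the ring carbon bonded to S6, and on the right it is a terminus of the diene. In the 3-chlorophenyl member a phenyl ring is bonded to C7, with the chlorine further off, meta to that bond. In the methoxymethyl member a methylene carbon is bonded to C7, with the ether oxygen and its methyl beyond it.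

The four numbers rest on the structures optimised at B3LYP-D3(BJ)/def2-SVP, on which the harmonic frequencies are computed at the same level; the four reaction energies are computed at B3LYP-D3(BJ)/def2-SVP for the gas phase; lower means more negative or less positive, and a lower member is named only where the two differ by more than 1.0 kcal/mol; both reaction energies are defined alike: the difference between the separate, relaxed molecules of the two sides, with the left-hand side subtracted; in the free energies the temperature is 298.15 K and each molecule is an ideal gas at 1 atm; one molecule ends as two in both reactions: translation and rotation are gained at the cost of vibration, a gain of entropy that the free energy counts and the electronic energy does not.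

The 3-chlorophenyl member has a reaction energy of 11.5 kcal/mol in electronic energy, the methoxymethyl member one of 15.2 kcal/mol: the 3-chlorophenyl member is lower in reaction energy by 3.7 kcal/mol.

In free energy the 3-chlorophenyl member shows a reaction energy of -4.8 kcal/mol, the methoxymethyl member one of -1.7 kcal/mol: a difference of 3.1 kcal/mol, and the 3-chlorophenyl member lies lower.

The methoxymethyl member's reaction energy less the 3-chlorophenyl member's equals the energy of an exchange on paper, in which the methoxymethyl member's reaction runs forwards and the 3-chlorophenyl member's backwards.

The step from electronic energy to free energy changes the reaction energy of the 3-chlorophenyl member by -16.3 kcal/mol and that of the methoxymethyl member by -16.9 kcal/mol; that takes the difference from +3.7 kcal/mol to +3.1 kcal/mol: a change of 0.6 kcal/mol.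

In this class, where 240 pairs of 221 reactions are counted, signs aside, the median is 16.3 kcal/mol for a reaction energy's shift and 0.4 kcal/mol for a difference's change, and 0.7 kcal/mol bounds the change in eight pairs out of ten; for the 132 pairs that can be ranked in electronic energy, the ranking in free energy is the same in 121, reversed in none and too close to call in 11; this pair was itself counted.

If a further pair from the class is to be judged, the difference in electronic energy serves as the estimate in free energy, to within 0.7 kcal/mol eight times out of ten; the lower member stays the lower in 121 of 132 pairs that can be ranked; the 0.4 kcal/mol of a difference compares with 16.3 kcal/mol for a reaction energy on its own: at least double; the counts compare one setting with the other and give no verdict on the harmonic treatment.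

This pair's own difference changes by 0.6 kcal/mol between the two settings, within the rule's 0.7 kcal/mol; and the 3-chlorophenyl member keeps the lower reaction energy from electronic energy to free energy.

How often such an estimate holds was counted on some computed cases of the class; for further cases it may hold less often.

A basis as small as def2-SVP describes oxidised sulfur poorly. On the same geometries the more reliable ωB97M-V/def2-TZVP gives electronic reaction energies of +6.3 kcal/mol for the 3-chlorophenyl member and +8.7 kcal/mol for the methoxymethyl member.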